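`C[c:4]1o[n:6][c:9](N)[cH:8]1`

Which bonds have to be made and broken among C4, N6, C8 and C9 in `C[c:4]1o[n:6][c:9](N)[cH:8]1>>C[C:4]12O[N:6]1[C:9](N)=[CH:8]2`?

In this step, as in every member of its class, a carbon-nitrogen bond forms, an aromatic carbon-carbon bond becomes a double bond, an aromatic carbon-carbon bond becomes a single bond, an aromatic carbon-nitrogen bond becomes a single bond, an aromatic carbon-oxygen bond becomes a single bond and an aromatic nitrogen-oxygen bond becomes a single bond; the members are steps that start from one molecule, all from two public data sets and recomputed here. In the steps of one class the same bonds change and the same ones share an atom; the members have at most 10 non-hydrogen atoms.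

What is the starting molecule? It is an isoxazole, a five-membered aromatic ring that runs from C4 through the ring oxygen to N6, on to C9 and C8, and back to C4.

What sits at the reacting atoms? C4 carries a methyl group and is bonded to the ring oxygen. C9 carries an amino group, C8 carries one hydrogen, and N6 has only its two ring neighbours, C9 and the oxygen.

Which bond is made? C4-N6 forms across the ring, between two atoms that are both bonded to the ring oxygen and not to each other in the reactant.

Which bonds change their order? C4-C8 drops to a single bond, C9-N6 drops to a single bond, and C9-C8 rises to a double bond. None of the three breaks.

What is new in the product? C4-N6 is shared by a three-membered ring of C4, N6 and the oxygen and a four-membered ring of C4, C8, C9 and N6. C4 bears four single bonds, and N6 bears three.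

Both barriers are electronic energies in the gas phase, counted from the minimum at the reactant end of the path, on geometries from B3LYP-D3(BJ)/def2-SVP.

At M06-2X/def2-TZVP this step's barrier is 87.8 kcal/mol, at ωB97M-V/def2-TZVP 86.7 kcal/mol: a move by -1.1 kcal/mol. Over 33 steps of the class, computed alike, that change has a median of -1.3 kcal/mol; its middle eight tenths run from -1.9 kcal/mol to -1.1 kcal/mol: this step lies at the upper edge of that span. The barrier at ωB97M-V/def2-TZVP of a next step computed alike is estimated by its barrier at M06-2X/def2-TZVP with the class's median added, give or take 0.6 kcal/mol: it held in eight of ten or more of these steps. If nothing is added, this step's barrier at M06-2X/def2-TZVP is 1.1 kcal/mol off the one at ωB97M-V/def2-TZVP; with the median added the sum reads 86.5 kcal/mol and misses by 0.2 kcal/mol: within the allowance. This step belongs to the 33 steps counted.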